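Look at the groups in this step, `CO[C:4]1([O:2]C)[NH:8][CH:5]1N>>[H]/[N:8]=[C:4](\OC)[CH:5](N)[O:2]C`, and begin on the left. What sits on the atoms that carry labels? C4 bears two methoxy groups, and O2 is the oxygen of one of them. C5 bears an amino group and one hydrogen. N8 bears one hydrogen. The molecule is an aziridine, a ring of three atoms: C4, C5 and N8. As drawn, C4 is bonded to two oxygens, one nitrogen and one carbon, and it has no hydrogen. C5 is bonded to two nitrogens, one carbon and one hydrogen. What is called its class here: steps of two public data sets, computed anew, whose bonds form, break and change in order between the same elements and in the same pattern as this one's.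

How many bonds change, then? Compare the two sides of the drawing and you can count them: two bonds break, one forms, and one rises to a double bond. Where does O2 go? It starts on C4 and ends on C5, so C4-O2 breaks and C5-O2 forms. Which bond of the ring is lost? C5-N8 breaks, so the ring opens. C4-N8 rises to a double bond. The carbon-carbon bond stands on both sides, and no hydrogen changes its atom. What you have on the right is `[H]/[N:8]=[C:4](\OC)[CH:5](N)[O:2]C`, an open-chain imidate: C4 now bears the double bond to N8 and the second methoxy group, and C5 bears the methoxy group of O2 beside its amino group and hydrogen. And at the saddle point? There the reacting atoms form a ring of four atoms.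

Gas phase, electronic energies, barriers from the minimum at the reactant end of the path; the geometries come from B3LYP-D3(BJ)/def2-SVP. This step's barrier is 37.5 kcal/mol at M06-2X/def2-TZVP and 33.7 kcal/mol at ωB97M-V/def2-TZVP: it moves by -3.8 kcal/mol. In its class, 143 steps computed alike, the same change comes to -3.2 kcal/mol in the median and to between -3.8 kcal/mol and -2.0 kcal/mol in eight of ten: this step lies at the lower edge of that span. In eight of ten or more of these steps the class's median, added to the barrier at M06-2X/def2-TZVP, gave the barrier at ωB97M-V/def2-TZVP to within 1.2 kcal/mol: on a next step of the class computed alike allow for that much. This step's own sum, 34.3 kcal/mol, misses its barrier at ωB97M-V/def2-TZVP by 0.6 kcal/mol: within the allowance; without the median added the miss is 3.8 kcal/mol; this step is itself among the 143 steps counted.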